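Each partner carries one halogen and one hydrogen on the carbon at the end of its ketene unit, as the reaction drawn from left to right shows: `O=[C:6]=[CH:9]Cl.BrC=[C:1]=[O:8]>>O=[C:6]1[C@H:9](Cl)/[C:1](=C/Br)[O:8]1`. As drawn, from left to right, this step is a [2+2] cycloaddition of two ketenes to a 4-alkylidene beta-lactone (the diketene type).

The chlorine partner, `O=[C:6]=[CH:9]Cl`, has chlorine and hydrogen on C9. C9 is double-bonded to C6, the central ketene carbon, and C6 carries its own oxygen through a second double bond. The bromine partner, `BrC=[C:1]=[O:8]`, is also a ketene. C1 is its central carbon and O8 its oxygen, while the unlabelled carbon at the far end bears bromine and hydrogen. Neither molecule carries any further group: there is no carbon chain and no ring on either side, just the halogen and the hydrogen on each end carbon.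

Four labelled atoms take part, C9 and C6 from the chlorine partner, C1 and O8 from the bromine partner. The halogen-bearing end of one ketene joins the central carbon of the other, and C9-C1 forms. The central carbon of the chlorine partner joins the oxygen of the bromine partner, and C6-O8 forms. C9-C6 drops to a single bond, and C1-O8 drops to a single bond. No hydrogen changes its carbon, and each halogen stays on the carbon that held it.

What is new in `O=[C:6]1[O:8]/[C:1](=C\Br)[C@H:9]1Cl` is a four-membered ring of C6, C9, C1 and O8. C6 keeps its outer oxygen as a carbonyl group, C9 is a stereocentre as drawn, with chlorine and hydrogen on it, and C1 bears the bromine-carrying carbon through a double bond outside the ring.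

On geometries from B3LYP-D3(BJ)/def2-SVP throughout: electronic energies in the gas phase, with barriers from the separated molecules. Between B3LYP-D3(BJ)/def2-SVP and ωB97M-V/def2-TZVP this step's barrier moves by +2.2 kcal/mol: from 11.7 kcal/mol to 13.9 kcal/mol. Among the 266 steps of its class computed alike the median move is +2.4 kcal/mol; between +0.7 kcal/mol and +3.4 kcal/mol lie eight of ten: this step lies inside that span. In eight of ten or more of these steps the class's median, added to the barrier at B3LYP-D3(BJ)/def2-SVP, gave the barrier at ωB97M-V/def2-TZVP to within 1.7 kcal/mol: on a next step of the class computed alike allow for that much. On this step itself 11.7 kcal/mol with the median added gives 14.1 kcal/mol, 0.2 kcal/mol from the 13.9 kcal/mol at ωB97M-V/def2-TZVP: within that allowance.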